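`FC(F)(F)[C:2]([CH:6]=[CH2:4])=[CH2:7].O=C[CH:1]=[CH2:5]`

Let us start with the bonds. C4-C1 forms and C7-C5 forms; these are the two new links between the diene `FC(F)(F)[C:2]([CH:6]=[CH2:4])=[CH2:7]` and the aldehyde-bearing alkene `O=C[CH:1]=[CH2:5]`. Inside the diene, C4-C6 drops to a single bond and C2-C7 drops to a single bond, while C6-C2 rises to a double bond. In the other partner, C1-C5 drops to a single bond. C2 carries the trifluoromethyl group and C1 carries the aldehyde group, so in `O=C[C@@H:1]1[CH2:4][CH:6]=[C:2](C(F)(F)F)[CH2:7][CH2:5]1` the two groups stand at opposite positions of the new carbocycle.

At the saddle point the reacting atoms form a ring of six atoms, the approach is endo and the diene is s-cis. We write that on the board and keep it fixed. The saddle point and the minima on both sides are optimised once; every other level is a single point on those structures.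

Now we need an energy, and with it a convention: the level is B3LYP-D3(BJ)/def2-SVP in the gas phase and the energies are given in electronic energy, unless something else is named; a barrier is counted from the separated molecules.

How high is the climb at the geometry's own level, and what does the product side give? We find a barrier of 8.1 kcal/mol in electronic energy above the separated molecules at B3LYP-D3(BJ)/def2-SVP in the gas phase. Beside it stands a reaction energy in electronic energy between the separate, relaxed molecules of the two sides at B3LYP-D3(BJ)/def2-SVP in the gas phase that comes to -48.4 kcal/mol.

What do the same structures give once the level is changed? For the next entry on the board we write a barrier of 14.9 kcal/mol in electronic energy above the separated molecules at ωB97X-D/6-311+G(d,p)//B3LYP-D3(BJ)/def2-SVP in the gas phase. As for the shift, going from B3LYP-D3(BJ)/def2-SVP to ωB97X-D/6-311+G(d,p)//B3LYP-D3(BJ)/def2-SVP, in electronic energy in the gas phase, raises the barrier, counted from the separated molecules, by 6.8 kcal/mol. The product side has a reaction energy in electronic energy between the separate, relaxed molecules of the two sides at ωB97X-D/6-311+G(d,p)//B3LYP-D3(BJ)/def2-SVP in the gas phase that comes to -50.2 kcal/mol.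

And with the other basis set? Here the calculation returns a barrier of 16.2 kcal/mol in electronic energy above the separated molecules at ωB97X-D/def2-TZVP//B3LYP-D3(BJ)/def2-SVP in the gas phase. With it comes a reaction energy in electronic energy between the separate, relaxed molecules of the two sides at ωB97X-D/def2-TZVP//B3LYP-D3(BJ)/def2-SVP in the gas phase that comes to -48.5 kcal/mol. Set against our starting line, going from B3LYP-D3(BJ)/def2-SVP to ωB97X-D/def2-TZVP//B3LYP-D3(BJ)/def2-SVP, in electronic energy in the gas phase, raises the barrier, counted from the separated molecules, by 8.1 kcal/mol.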